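In the step `C[c:8]1[cH:3]o[c:4](O)[c:6]1C>>C[C:8]1=[C:6](C)[C@:4]2(O)O[C@@H:3]21`, a hydroxyl group sits on C4 and one hydrogen on C3, and a methyl group sits on each of C6 and C8, the carbons next to them. A class means here the same pattern of bonds that form, break or change their order, between the same elements; its members are steps of two public data sets, computed anew. The reactant is a substituted furan, a five-membered ring of four carbons and one oxygen, with two carbon-carbon double bonds as drawn. The ring oxygen is bonded to both C3 and C4, so these two carbons stand on either side of it and share no bond in the reactant. Around the other side of the ring, C4 is bonded to C6, C6 to C8, and C8 to C3. The double bonds are drawn at C4-C6 and C8-C3, with C6-C8 drawn single between them. In the step, C4-C3 forms, a new bond across the ring. C4-C6 drops to a single bond, C8-C3 drops to a single bond, and C6-C8 rises to a double bond. The product is an isomer of the reactant, and both are neutral as drawn. It is bicyclic: a three-membered ring of two carbons and one oxygen shares the new bond with a four-membered ring of four carbons. C4 now bears the hydroxyl group and the ring oxygen, C3 bears the hydrogen and the ring oxygen, and C6 and C8 each bear a methyl group at the one remaining double bond. The product is drawn with a defined configuration at both C3 and C4. Gas phase, electronic energies, barriers from the minimum at the reactant end of the path; the geometries come from B3LYP-D3(BJ)/def2-SVP. This step's barrier reads 89.4 kcal/mol at M06-2X/def2-TZVP and 87.7 kcal/mol at ωB97M-V/def2-TZVP, a move by -1.7 kcal/mol. The 59 steps of its class computed alike show -1.2 kcal/mol in the median for that change, eight of ten between -2.1 kcal/mol and -0.6 kcal/mol: this step lies inside that span. In eight of ten or more of these steps the class's median, added to the barrier at M06-2X/def2-TZVP, gave the barrier at ωB97M-V/def2-TZVP to within 0.9 kcal/mol: on a next step of the class computed alike allow for that much. This step's own sum, 88.2 kcal/mol, misses its barrier at ωB97M-V/def2-TZVP by 0.5 kcal/mol: within the allowance; taken as it is, the barrier at M06-2X/def2-TZVP misses that at ωB97M-V/def2-TZVP by 1.7 kcal/mol; this step is one of the 59 steps counted.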